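Two benzene rings flank the reacting atoms in `O=[N+]([O-])c1ccc([C:3]#[N+:5][N-:4][C:9](c2ccccc2)=[O:7])cc1>>O=[N+]([O-])c1ccc(-[c:3]2[o:7][c:9](-c3ccccc3)[n:4][n:5]2)cc1`: C3 carries a ring with a nitro group para to C3, and C9 carries a plain phenyl ring. The reactant is an open chain of five atoms: C3, N5, N4, C9 and O7. C3 is triple-bonded to N5, which bears a formal plus charge. N5 is singly bonded to N4, which bears a formal minus charge. N4 is singly bonded to C9, and C9 is double-bonded to O7, a carbonyl group at that end of the chain. The two ends of the chain are C3 and O7, and these are the atoms that meet. One new bond forms in this step, C3-O7, and no bond breaks outright. Along the chain, C9-O7 drops to a single bond, N4-C9 gains double-bond character, and C3-N5 drops from a triple to a double bond. The product is a five-membered ring of one oxygen, two nitrogens and two carbons, in which O7 is now joined to both C3 and C9, each of these carbons bears its benzene ring, and the formal charges on N4 and N5 are gone.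

A card (the numbers of one class's reactions, counted together) of this reaction's class rests on 36 reactions that we have computed ourselves; each is, as drawn, a ring closure of an N-acyl nitrile imine to a 1,3,4-oxadiazole; they all start from a nitrile imine with a carbon-bound group on the nitrile carbon and an acyl, methoxycarbonyl, dimethylcarbamoyl or (methylthio)carbonyl group on the end nitrogen. Measured from the minimum at the reactant end of the path, every barrier here is an electronic energy at ωB97M-V/def2-TZVP//B3LYP-D3(BJ)/def2-SVP in the gas phase. The barriers on the card centre on a median of 5.1 kcal/mol and, for eight of ten, stay between 4.8 kcal/mol and 5.7 kcal/mol. As an estimate for a member left out, the median of the others has a mean absolute error of 0.4 kcal/mol; for 100% of the members it lies within two kcal/mol. Made without this reaction, the estimate is 5.1 kcal/mol. The barrier that the calculation finds for this reaction is 4.8 kcal/mol. This reaction's barrier falls at the lower edge of the span of eight of ten of the card's barriers, within 0.1 kcal/mol of that end. At 0.3 kcal/mol too high, the estimate's miss is smaller than the card's mean error of 0.4 kcal/mol. At the saddle point, in eight of ten of the card's reactions C3-O7 measures between 2.28 Å and 2.31 Å; the card's estimate is 2.30 Å, the calculated length 2.31 Å.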